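`Fc1cccc(/[CH:6]=[CH:9]\[CH2:3][O:5][C:4]#[N:2])c1`

A 3-fluorophenyl ring stands on C6 in `Fc1cccc(/[CH:6]=[CH:9]\[CH2:3][O:5][C:4]#[N:2])c1>>Fc1cccc([C@@H:6]([N:2]=[C:4]=[O:5])[CH:9]=[CH2:3])c1`, and an isopropoxy group stands on C6 in `CC(C)O/[CH:6]=[CH:9]\[CH2:3][O:5][C:4]#[N:2]>>CC(C)O[C@@H:6]([CH:9]=[CH2:3])[N:2]=[C:4]=[O:5]`. The two molecules differ in this one group. In each, C6 is double-bonded to C9, C9 is joined to C3, and C3 carries O5, which is bonded to the cyano carbon C4 with N2 at its end. As drawn, N2-C6 forms and O5-C3 breaks, while C4-O5 rises to a double bond, C3-C9 rises to a double bond, N2-C4 drops from a triple to a double bond and C9-C6 drops to a single bond. The reacting atoms form a ring of six atoms at the transition state of each member. The varied group sits on an atom that gains a bond.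

The forecaster reasoned that the cyanate fragment would take on anion-like character as the old bond stretched. The three-carbon unit would take on allyl-cation character, with C6 as the terminus most exposed to that demand. A group on C6 able to push electron density into that centre should lower the barrier. The forecaster judged that the lone pairs of the isopropoxy oxygen would stabilise the partial positive charge at C6 very effectively. The 3-fluorophenyl ring was thought to be a weaker stabiliser. The conjugation lost on the way to the product was thought to cancel roughly between the members. The forecaster expected the isopropoxy member to have the lower barrier and guessed the size of the gap.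

Unless the sentence names something else, read every energy as electronic energy at ωB97M-V/def2-TZVP on geometries from B3LYP-D3(BJ)/def2-SVP in the gas phase and every barrier as measured from the reactant at its lowest located minimum. The blind forecast that the isopropoxy member would have the lower barrier holds: the barrier in electronic energy above the reactant at its lowest located minimum at ωB97M-V/def2-TZVP//B3LYP-D3(BJ)/def2-SVP in the gas phase for the isopropoxy member, 13.1 kcal/mol, is lower than that for the 3-fluorophenyl member, 19.0 kcal/mol. On the size of the gap, the blind forecast of 4.0 kcal/mol for the gap by which the isopropoxy member would lie below the other, both barriers taken in electronic energy above the reactant at its lowest located minimum at ωB97M-V/def2-TZVP//B3LYP-D3(BJ)/def2-SVP in the gas phase, came out 1.9 kcal/mol too small, which counts as a hit. In the calculation, the barrier in electronic energy above the reactant at its lowest located minimum at ωB97M-V/def2-TZVP//B3LYP-D3(BJ)/def2-SVP in the gas phase of the 3-fluorophenyl member lies 5.9 kcal/mol above that of the isopropoxy member.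

By bond order is meant the Wiberg bond order in the IAO basis, by charge the IAO charge, at B3LYP-D3(BJ)/def2-SVP. The group stands on C6. The bond to ask about is N2-C6, the one that ends on that atom. At the transition state of the 3-fluorophenyl member, N2-C6 is less advanced than O5-C3, and O5-C3 is further along than N2-C6 at the transition state of the isopropoxy member. For the evenness of the two bond changes, the synchronicity at the transition state of the 3-fluorophenyl member, 0.38, is larger than that at the transition state of the isopropoxy member, 0.26. The two members are about the same in the mean share of their change in bond order that the two forming and breaking bonds have made and the charge on C3, all at the transition state. On the position along the path, the transition state is early in both members.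

The atom that carries the varied group is C6, and the charge on C6 at the transition state of the isopropoxy member, 0.19 e, is more positive than that at the transition state of the 3-fluorophenyl member, 0.00 e. At the nitrogen end of the new bond, the charge on N2 at the transition state of the 3-fluorophenyl member, -0.42 e, is more positive than that at the transition state of the isopropoxy member, -0.46 e. On O5 the optimised structures show a charge of -0.39 e on O5 at the transition state of the 3-fluorophenyl member and a charge of -0.41 e on O5 at the transition state of the isopropoxy member.

Each step ends at its isocyanate, `C=C[C@H](N=C=O)c1cccc(F)c1` and `C=C[C@@H](N=C=O)OC(C)C`, and the reaction energy in electronic energy between the reactant and the product, each at its lowest located minimum at ωB97M-V/def2-TZVP//B3LYP-D3(BJ)/def2-SVP in the gas phase for the isopropoxy member, -23.0 kcal/mol, is higher than that for the 3-fluorophenyl member, -26.0 kcal/mol. Beside the first pair of barriers stands a second: the barrier in electronic energy above the reactant at its lowest located minimum at B3LYP-D3(BJ)/def2-SVP in the gas phase for the 3-fluorophenyl member, 14.7 kcal/mol, is higher than that for the isopropoxy member, 9.3 kcal/mol.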